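The reactant `O=C(c1ccc(-c2nsc(=O)o2)o1)C(F)(F)F` contains a five-membered heterocycle joined to a furan ring, and the furan also carries a trifluoroacetyl group. With labels, the reaction as drawn is `O=C(c1ccc(-[c:8]2[n:5][s:4][c:9](=O)[o:7]2)o1)C(F)(F)F>>O=C(c1ccc([C:8]#[N+:5][S-:4])o1)C(F)(F)F.O=[C:9]=[O:7]`. As drawn, from left to right, this step is a loss of carbon dioxide from a 1,3,4-oxathiazol-2-one to a nitrile sulfide. C8 bears the furan ring and is bonded to N5 and O7 in the heterocycle. C9 bears an exocyclic carbonyl oxygen and is bonded to S4 and O7. Two ring bonds break, C8-O7 and S4-C9. C9 leaves with O7 and the carbonyl oxygen as carbon dioxide, while C8, N5 and S4 stay on the furan as the nitrile sulfide.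

The forecaster expected the cost of breaking two ring bonds to come before the gain from the pi systems of the products. That cost should make for a barrier that needs considerable heating. Breaking C8-O7 first would leave positive charge on C8, shared with N5 and the furan ring. The forecaster reasoned that breaking S4-C9 first would put an awkward cation on C9 next to negative charge on S4. The trifluoroacetyl group should disfavour the positive C8 slightly, but the furan should still conjugate. So C8-O7 should lengthen first, and S4-C9 should follow. The forecaster assumed products close in energy to the ring or above it, so the transition state should be late. The forecaster argued that the two cleavages would be clearly staggered, so the path should run in two stages through its single transition state.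

Unless something else is named, an energy here is an electronic energy at B3LYP-D3(BJ)/def2-SVP in the gas phase, and a barrier is counted from the minimum at the reactant end of the path. By bond order is meant the Wiberg bond order in the IAO basis. For C8-O7 and S4-C9 on the climb, at 1% of the stretch of the path in which the bonds change the electronic energy at B3LYP-D3(BJ)/def2-SVP in the gas phase is 5.5 kcal/mol above the minimum at the reactant end of the path, with C8-O7 at 1.43 Å (bond order 0.98), S4-C9 at 1.87 Å (0.96). Looking again at C8-O7 and S4-C9, at 50% of that stretch the energy is 36.0 kcal/mol, with C8-O7 at 1.99 Å (bond order 0.31), S4-C9 at 2.25 Å (0.49). At 50% of that stretch the path is not yet at its end: the energy there lies 28.8 kcal/mol above the minimum at the product end of the path. The calculation gives a reaction energy in electronic energy between the minima at the two ends of the path at B3LYP-D3(BJ)/def2-SVP in the gas phase that comes to 7.2 kcal/mol.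

Where does the transition state lie? The transition state lies at 51% of the stretch of the path in which the bonds change. The blind forecast that the transition state would be late holds: the two breaking bonds have made 63% of their change in bond order at the transition state, on average: by that measure (under 40% early, over 60% late) it is late; where it lies on the way, in per cent of the stretch, is another measure. The climb to that saddle point comes out as a 45.3 kcal/mol barrier in electronic energy above the minimum at the reactant end of the path at ωB97M-V/def2-TZVP//B3LYP-D3(BJ)/def2-SVP in the gas phase. Beside it stands a 36.0 kcal/mol barrier in electronic energy above the minimum at the reactant end of the path at B3LYP-D3(BJ)/def2-SVP in the gas phase. Concerning the height, the blind forecast of 32.0 kcal/mol for the barrier in electronic energy above the minimum at the reactant end of the path at B3LYP-D3(BJ)/def2-SVP in the gas phase was 4.0 kcal/mol too low.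

Do C8-O7 and S4-C9 change together or one after the other? The blind forecast that C8-O7 would change before S4-C9 along the path has the numbers leaning in its favour: they put C8-O7 ahead, though not by enough on every measure for a firm call. C8-O7 reaches half of its change at 37% of the stretch of the path in which the bonds change, and S4-C9 reaches half of its change at 48% of that stretch. And what is the shape of the path? The blind forecast that the path would run in two stages does not hold: the path runs in one stage. B3LYP-D3(BJ)/def2-SVP puts this step's reaction energy too low: on the same geometries ωB97M-V/def2-TZVP gives +18.4 kcal/mol.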